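Take nothing on trust, and begin with the drawing alone: `CO[C:1](=[CH2:9])/[CH:2]=[CH:7]/COC/[CH:3]=[CH:5]/C(F)(F)F>>CO[C:1]1=[CH:2][C@@H:7]2COC[C@@H:3]2[C@@H:5](C(F)(F)F)[CH2:9]1`. C1 carries a methoxy group and is bonded to C2 and to C9, a methylene end. C2 carries only a hydrogen. C7 and C3 each carry a methylene group, and one ether oxygen joins these two methylene groups. C5 carries the trifluoromethyl group. C9, C1, C2 and C7 make up the diene; C3 and C5 are the other partner.

As drawn, from left to right, this step is an intramolecular Diels-Alder reaction.

The drawing fixes which atom meets which: two bonds form, C9-C5 and C7-C3. C1-C2 rises to a double bond, while C9-C1, C2-C7 and C5-C3 each drop to a single bond. C1 keeps its methoxy group and C5 keeps its trifluoromethyl group. The product as drawn holds a six-membered ring of carbon atoms fused to a five-membered ring that contains the oxygen. Stereocentres are drawn at C7, C3 and C5.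

Two conventions come next, and every later number stands on them. The level is B3LYP-D3(BJ)/def2-SVP in the gas phase and the energies are given in electronic energy, unless something else is named; a barrier is counted from the minimum at the reactant end of the path. By bond order is meant the Wiberg bond order in the IAO basis.

Where on the path does the transition state lie? The transition state comes at 46% of the stretch of the path in which the bonds change. Judged by how far the bond changes have come, the transition state is early.

How high is the climb? The calculation finds a barrier in electronic energy above the minimum at the reactant end of the path at B3LYP-D3(BJ)/def2-SVP in the gas phase that comes to 19.3 kcal/mol. Beside it stands a barrier in electronic energy above the minimum at the reactant end of the path at ωB97M-V/def2-TZVP//B3LYP-D3(BJ)/def2-SVP in the gas phase that comes to 24.7 kcal/mol.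

Take C9 and C5, then C7 and C3: how far apart do they stand around the top of the barrier? At 50% of the stretch of the path in which the bonds change the electronic energy at B3LYP-D3(BJ)/def2-SVP in the gas phase is 19.0 kcal/mol above the minimum at the reactant end of the path, with C9-C5 at 2.19 Å (bond order 0.43), C7-C3 at 2.20 Å (0.39).

Does either new bond run ahead of the other? Along the path C9-C5 and C7-C3 change together. A sceptic wants the count for each bond on its own: C9-C5 reaches half of its change at 54% of the stretch of the path in which the bonds change, and C7-C3 reaches half of its change at 56% of that stretch.

Past the barrier, what do C9-C5 and C7-C3 show? At 97% of the stretch of the path in which the bonds change the electronic energy at B3LYP-D3(BJ)/def2-SVP in the gas phase is 18.0 kcal/mol below the minimum at the reactant end of the path, with C9-C5 at 1.67 Å (bond order 0.93), C7-C3 at 1.70 Å (0.91). At 97% of that stretch the path is not yet at its end: the energy there lies 19.4 kcal/mol above the minimum at the product end of the path. The calculation gives a reaction energy of -37.4 kcal/mol in electronic energy between the minima at the two ends of the path at B3LYP-D3(BJ)/def2-SVP in the gas phase.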